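Question: for the transfer of two hydrogen atoms in `[CH3:4][CH3:2].[H]/[N:6]=[CH:5]/N(N)N>>[CH2:4]=[CH2:2].NN(N)[CH2:5][NH2:6]`, how high is the barrier, how long are the two breaking bonds at the saddle point, and where on the way from reactants to products does the saddle point lie?

On seeing the structures, the forecaster thought of a group transfer in which both hydrogens would move within one ring and in which no ion or radical should appear. The drawn structures say this much. Partner A is `[CH3:4][CH3:2]`, which bears C2, C4, H4 and H2, and partner B is `[H]/[N:6]=[CH:5]/N(N)N`, which bears C5 and N6. H2 leaves C2 and goes to C5. H4 leaves C4 and goes to N6. The reacting atoms C4, C2, H2, C5, N6 and H4 close a ring of six atoms at the transition state. C5 also carries a nitrogen atom with two amino groups on it, and this group is unchanged on the product side.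

The forecaster reasoned that turning the saturated partner into an alkene should cost more than the saturation of the carbon-nitrogen double bond would give back. It reasoned that the step should therefore take up energy, and that the transition state would be late, with both breaking bonds stretched. The forecaster argued that the nitrogen substituent on C5 should push electron density toward the double bond, which would help the hydrogen on its way to nitrogen and would hinder the hydrogen on its way to carbon. The forecaster concluded that C2-H2 should be the more stretched of the two breaking bonds. For the height of the barrier, the forecaster reasoned that two bonds would have to break in one event within a ring that should be awkward at the hydrogen positions. It thought that the polar double bond would bring the barrier below that of a purely hydrocarbon exchange, and that the energy taken up by the step should still keep it large.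

Now the calculation, starting with the geometry. Each of the two breaking bonds begins as an ordinary bond between carbon and hydrogen: the optimised path has a C2-H2 distance of 1.10 Å at the reactant end of the path and a C4-H4 distance of 1.10 Å. At the saddle point the bond that gives its hydrogen to carbon shows a C2-H2 distance of 1.33 Å at the transition state. For this bond, the forecast of 1.43 Å for C2-H2 is 0.10 Å longer than the calculated value and counts as a hit. The bond that gives its hydrogen to nitrogen has a C4-H4 distance of 1.52 Å. The forecast of 1.37 Å for C4-H4 is 0.15 Å shorter than the calculated value and counts as a hit. Set side by side, C4-H4 at the transition state, 1.52 Å, is longer than C2-H2, 1.33 Å. The forecast that C2-H2 would be the more stretched of the two therefore does not hold. The two new bonds in the same structure stand at an H2-C5 distance of 1.39 Å at the transition state and an H4-N6 distance of 1.19 Å.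

The next question is how far each bond has come. A word on the quantities used: the bond orders are of Wiberg's kind, in the IAO basis and the charges are IAO charges, at B3LYP-D3(BJ)/def2-SVP. On the side of the breaking bonds, C2-H2 stands at 48% of its change in bond order at the transition state, and C4-H4 stands at 65% of its change in bond order. On the side of the forming bonds, H2-C5 stands at 46% of its change in bond order, and H4-N6 stands at 64% of its change in bond order. Over the whole ring, the four forming and breaking bonds have made 56% of their change in bond order on average. Regarding the place of the saddle point between the two ends, the blind forecast that the transition state would be late does not hold: the transition state is central. The course of the bond changes is also settled by the computed path: along the path the bonds change in one stage.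

What remains is the energy. By convention, energies are given in electronic energy at M06-2X/def2-TZVP//B3LYP-D3(BJ)/def2-SVP in the gas phase, unless something else is named, and a barrier is counted from the separated molecules. The two sides of the equation are separated by a reaction energy of 18.6 kcal/mol in electronic energy between the separate, relaxed molecules of the two sides at M06-2X/def2-TZVP//B3LYP-D3(BJ)/def2-SVP in the gas phase. The climb to the six-atom ring comes out as a barrier of 61.3 kcal/mol in electronic energy above the separated molecules at M06-2X/def2-TZVP//B3LYP-D3(BJ)/def2-SVP in the gas phase. On that height, the blind forecast of 49.0 kcal/mol for the barrier in electronic energy above the separated molecules at M06-2X/def2-TZVP//B3LYP-D3(BJ)/def2-SVP in the gas phase lies 12.3 kcal/mol under the calculated value.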